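The bonds at stake in `C[N-:1][N+:9]#[C:4]C(F)(F)F.O=[N+]([O-])[CH:3]=[CH2:2]>>C[N:1]1[N:9]=[C:4](C(F)(F)F)[C@H:3]([N+](=O)[O-])[CH2:2]1` are C4-C3 and N1-C2, both new, and C4-N9 and C3-C2, each of which gives up one of its bonds. The step drawn here, read from left to right, is a 1,3-dipolar cycloaddition of a nitrile imine to an alkene. The nitrile imine carries a methyl group on N1, which bears a formal negative charge. The neighbouring N9 bears a formal positive charge and is triple-bonded to C4, and C4 carries a trifluoromethyl group. The alkene is nitroethene: C3 carries a hydrogen and the nitro group, and C2 is a methylene end, joined to C3 by a double bond. The product side holds one molecule, a five-membered ring that runs N1, N9, C4, C3, C2 and back to N1. In this ring C4-N9 is a double bond and C3-C2 is a single bond. The new bond C4-C3 joins the carbon bearing the trifluoromethyl group to the carbon bearing the nitro group, and the new bond N1-C2 joins the methylated nitrogen to the methylene end. The formal charges of N1 and N9 are gone from the product, where N1 has three single bonds. C3 carries four different substituents and is drawn as a stereocentre of one configuration. Electronic energies in the gas phase are used throughout; one set of geometries, optimised at B3LYP-D3(BJ)/def2-SVP, serves both levels; reaction energies are differences between the separate, relaxed molecules of the two sides. This step's reaction energy is -69.2 kcal/mol at B3LYP-D3(BJ)/def2-SVP and -71.1 kcal/mol at ωB97M-V/def2-TZVP; the shift is -1.9 kcal/mol. For this class (323 counted steps), the median shift is -5.1 kcal/mol and eight of ten fall between -6.4 kcal/mol and -2.9 kcal/mol; this step is among those counted and lies over that span. As to a further step of the class, the reaction energy at ωB97M-V/def2-TZVP is estimated as the one at B3LYP-D3(BJ)/def2-SVP less 5.1 kcal/mol, give or take 2.2 kcal/mol, that span's farthest reach from its median; the margin is on the shift between the two levels alone, not on how accurate either level is. Worked on this step, -69.2 kcal/mol less 5.1 kcal/mol makes -74.3 kcal/mol; the calculation at ωB97M-V/def2-TZVP has -71.1 kcal/mol, 3.2 kcal/mol away, outside the margin.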